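`C[C@:5]1(c2ccccn2)[CH2:4][C:1](=O)[O:6]1`

Two bonds have to break: C4-C1 and C5-O6. No bond forms between atoms that were apart. C4-C5 rises to a double bond, and O6-C1 rises to a double bond. That is the whole list, and I hold on to it.

I read the reactant, `C[C@:5]1(c2ccccn2)[CH2:4][C:1](=O)[O:6]1`. It has a four-membered ring. Walking round that ring I meet C1, C4, C5 and O6, and then I am back at C1. C1 also carries a doubly bonded oxygen outside the ring. C4 is a methylene. C5 carries a methyl group and a pyridine ring, joined through the ring carbon next to the nitrogen.

Now the products: `[CH2:4]=[C:5](C)c1ccccn1` and `O=[C:1]=[O:6]`. The alkene keeps C5 with its methyl group and its pyridine ring, and C4 is its methylene end. The other molecule is carbon dioxide, with C1 in the middle and O6 as one of its two oxygens. So the ring splits into two molecules, and both breaking bonds are ring bonds.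

I have four things to settle. How high is the barrier? Where on the path does the transition state lie? Do C4-C1 and C5-O6 break together, or one after the other? And how many stages does the path have?

I fix my terms now. What follows is electronic energy at B3LYP-D3(BJ)/def2-SVP in the gas phase wherever nothing else is named, with each barrier counted from the minimum at the reactant end of the path. Charges are IAO charges and bond orders are Wiberg bond orders in the IAO basis.

I go to the reactant end of the path. The two ring bonds that must break are what I watch. At 4% of the stretch of the path in which the bonds change the electronic energy at B3LYP-D3(BJ)/def2-SVP in the gas phase is 9.1 kcal/mol above the minimum at the reactant end of the path, with C4-C1 at 1.51 Å (bond order 0.94), C5-O6 at 1.67 Å (0.77).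

Next I go to the top of the path. How high is it? The climb comes out as a 32.5 kcal/mol barrier in electronic energy above the minimum at the reactant end of the path at B3LYP-D3(BJ)/def2-SVP in the gas phase. Right beside it I put a 39.4 kcal/mol barrier in electronic energy above the minimum at the reactant end of the path at ωB97M-V/def2-TZVP//B3LYP-D3(BJ)/def2-SVP in the gas phase.

Now I place that top on the path. The transition state lies at 56% of the stretch of the path in which the bonds change. I measure it against the bond changes. Judged by how far the bond changes have come, the transition state is central.

That leaves the two breaking bonds, compared with each other. I take them one at a time. C5-O6 is half changed at 37% of the stretch of the path in which the bonds change, and C4-C1 is half changed at 65% of that stretch. As for their sequence, along the path C4-C1 lags behind C5-O6. I count the stages too. The path has a single stage.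

I walk on to the product end of the stretch. The alkene and the carbon dioxide are the molecules I am heading for. I look at the same pair of ring bonds there, C4-C1 and C5-O6. At 96% of the stretch of the path in which the bonds change the electronic energy at B3LYP-D3(BJ)/def2-SVP in the gas phase is 7.7 kcal/mol above the minimum at the reactant end of the path, with C4-C1 at 2.23 Å (bond order 0.10), C5-O6 at 2.49 Å (0.01).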